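`CCC(=O)[N-:4][N+:6](C)=[CH2:7].CO[CH:3]=[CH2:8]>>CCC(=O)[N:4]1[N:6](C)[CH2:7][C@@H:3](OC)[CH2:8]1`

`CCC(=O)[N-:4][N+:6](C)=[CH2:7].C[Se][CH:3]=[CH2:8]>>CCC(=O)[N:4]1[N:6](C)[CH2:7][C@H:3]([Se]C)[CH2:8]1`

As drawn, from left to right, either reaction is a 1,3-dipolar cycloaddition of an azomethine imine to an alkene.

The methoxy member and the methylseleno member share one dipole, a chain of three atoms: the methylene carbon C7 is double-bonded to N6, which carries a methyl group and a formal positive charge, and N6 is bonded to N4, which carries a formal negative charge and a propanoyl group attached through its carbonyl carbon. The partner in each reaction is a vinyl compound whose methylene end, C8, is double-bonded to C3. In both reactions two bonds form, C7-C3 and N4-C8. C7-N6 drops to a single bond, and C3-C8 drops to a single bond. N4, N6, C7, C3 and C8 thus close a five-membered ring, and the formal charges on N4 and N6 disappear. The one group that is changed stands on C3: a methoxy group, bound through oxygen, in the methoxy member, and a methylseleno group, bound through selenium, in the methylseleno member. C3 is itself a reacting atom, one that gains a bond to C7, so the changed group sits directly on an atom of the new ring. Each product is a neutral ring with two adjacent nitrogens, in which C3 stands between the methylene carbons C7 and C8.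

A gap is called only where it is larger than 1.0 kcal/mol; the numbers compared are barriers at B3LYP-D3(BJ)/def2-SVP in the gas phase; either member's barrier starts from the separated molecules; both kinds of energy are computed on one set of geometries, optimised at B3LYP-D3(BJ)/def2-SVP, with the harmonic frequencies from there; for the free energies every molecule counts as an ideal gas at 1 atm and 298.15 K; from two separated molecules a barrier in free energy also counts the free motion that is lost when the two move as one at the saddle point, which the electronic energy leaves out.

The barriers in electronic energy are 11.2 kcal/mol for the methoxy member and 5.8 kcal/mol for the methylseleno member, a gap of 5.4 kcal/mol with the methylseleno member as the lower.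

In free energy, the methoxy member has a barrier of 25.6 kcal/mol and the methylseleno member one of 19.9 kcal/mol; the gap is 5.7 kcal/mol, and the lower barrier is the methylseleno member's.

Going from electronic energy to free energy, the barrier of the methoxy member moves by +14.4 kcal/mol, that of the methylseleno member by +14.1 kcal/mol; the gap, the methylseleno member's barrier less the methoxy member's, goes from -5.4 kcal/mol to -5.7 kcal/mol: a move of 0.3 kcal/mol.

Taking the counted pairs of the class together, 66 pairs of 96 reactions, a gap moves by 0.5 kcal/mol in the median where a barrier moves by 15.1 kcal/mol (sizes alone), and by 1.0 kcal/mol or less in eight pairs of ten; of the 42 pairs whose gap is called in electronic energy, the order in free energy is the same in 38, the reverse in none and too close to call in 4; this pair is one of those counted.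

As for a further pair of this class, the gap in free energy is estimated as the gap in electronic energy, plus or minus 1.0 kcal/mol in eight cases of ten; a barrier by itself moves by 15.1 kcal/mol in the median, at least twice as far as a gap (0.5 kcal/mol); none of these numbers says how accurate the harmonic treatment is.

With 0.3 kcal/mol, the move of this pair's gap lies within the allowance of 1.0 kcal/mol; and the order stands: the lower barrier is the methylseleno member's in electronic energy and in free energy.

How often such an estimate holds was counted on some computed cases of the class; for further cases it may hold less often.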